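Which bonds have to be made, and which undone? In `CO[c:8]1o[cH:6][cH:4][cH:1]1.CC(=O)OC[CH:7]=[O:9]>>CO[C@@:8]12O[C@@H:6]([CH:4]=[CH:1]1)[O:9][C@H:7]2COC(C)=O` two bonds have to be made, C8-C7 and C6-O9. Nothing is severed outright. Still, a careful reader checks the rest of the drawing: C7-O9 drops to a single bond, C8-C1 drops to a single bond, C4-C6 drops to a single bond, and C1-C4 rises to a double bond. C8 is the ring carbon that carries the methoxy group, and C6 is the ring carbon on the other side of the ring oxygen. The five-membered ring of `CO[c:8]1[cH:1][cH:4][cH:6]o1` is bridged across C8 and C6 by C7 and O9 of `CC(=O)OCC=O`, and the result is `CO[C@@]12C=C[C@@H](O[C@H]1COC(C)=O)O2`. As drawn, from left to right, this step is a hetero-Diels-Alder reaction of a diene with a heterodienophile.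

What has to be known before any barrier is believed? The origin of the geometry comes first. The saddle point and the minima on both sides were optimised at B3LYP-D3(BJ)/def2-SVP, and at the saddle point the reacting atoms form a ring of six atoms, with an endo shape. The other two levels, PBE0-D3(BJ)/def2-SVP and PBE0-D3(BJ)/def2-TZVP, are single points on those geometries. How far does the barrier depend on the level? In which direction does it shift at each one? How high is it at each? The terms of the count have to be named: what follows is electronic energy at B3LYP-D3(BJ)/def2-SVP in the gas phase, with each barrier counted from the separated molecules, wherever nothing else is named.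

Take the level with the basis set of the optimisation to begin with. Set against B3LYP-D3(BJ)/def2-SVP, PBE0-D3(BJ)/def2-SVP//B3LYP-D3(BJ)/def2-SVP lowers the barrier, counted from the separated molecules, by 2.7 kcal/mol; both barriers are in electronic energy in the gas phase. A sceptic next asks about the remaining level. Set against B3LYP-D3(BJ)/def2-SVP, PBE0-D3(BJ)/def2-TZVP//B3LYP-D3(BJ)/def2-SVP raises the barrier, counted from the separated molecules, by 1.5 kcal/mol; both barriers are in electronic energy in the gas phase.

A shift is a difference, and a difference alone names no height. What are the heights themselves? In the same order of levels, the barrier in electronic energy above the separated molecules in the gas phase, always with the saddle point and the minima on both sides as optimised at B3LYP-D3(BJ)/def2-SVP, comes to 17.9 kcal/mol at B3LYP-D3(BJ)/def2-SVP, 15.2 kcal/mol at PBE0-D3(BJ)/def2-SVP and 19.4 kcal/mol at PBE0-D3(BJ)/def2-TZVP.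

The barrier is one part of the question. What of the two sides of the reaction, and does the sign of the energy between them stay put from level to level? The calculation assigns the step a reaction energy that comes to 0.4 kcal/mol in electronic energy between the separate, relaxed molecules of the two sides at B3LYP-D3(BJ)/def2-SVP in the gas phase. Next comes a reaction energy that comes to -6.3 kcal/mol in electronic energy between the separate, relaxed molecules of the two sides at PBE0-D3(BJ)/def2-SVP//B3LYP-D3(BJ)/def2-SVP in the gas phase. The last figure is a reaction energy that comes to -1.9 kcal/mol in electronic energy between the separate, relaxed molecules of the two sides at PBE0-D3(BJ)/def2-TZVP//B3LYP-D3(BJ)/def2-SVP in the gas phase.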